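What sits on the reacting atoms of `COC(=O)[C@]1(SC)C[C@H:2]2[CH:5]=[CH:6][C@@H:3]1[N:7]=[N:1]2`? C3 carries N7 and stands next to the carbon bearing the ester group and the methylthio group. C2 carries N1 and stands next to the ring methylene. C5 and C6 are the alkene carbons between them. The step as drawn is `COC(=O)[C@]1(SC)C[C@H:2]2[CH:5]=[CH:6][C@@H:3]1[N:7]=[N:1]2>>COC(=O)[C@]1(SC)C[CH:2]=[CH:5][CH:6]=[CH:3]1.[N:1]#[N:7]`. The step drawn here, read from left to right, is a retro-Diels-Alder loss of dinitrogen from the bicyclic adduct of an azine and an alkene. C2-N1 and N7-C3 break. C2-C5 rises to a double bond, C3-C6 rises to a double bond, N1-N7 rises to a triple bond, and C6-C5 drops to a single bond.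

What could be said from these structures alone? The forecaster reasoned that six electrons move in a cycle, so the step should be allowed. The forecaster judged the ester and methylthio groups too remote to move the barrier away from that of the parent system. The forecaster reasoned that the triple bond of dinitrogen and the conjugation of the new diene should release a great deal of energy.

Before any number can be trusted, its frame has to be fixed. The setting, unless another is named: electronic energy, ωB97M-V/def2-TZVP//B3LYP-D3(BJ)/def2-SVP, the gas phase, with a barrier measured from the reactant at its lowest located minimum.

How high, then, is the saddle point? The calculation finds a barrier of 11.0 kcal/mol above the reactant at its lowest located minimum, in electronic energy at ωB97M-V/def2-TZVP//B3LYP-D3(BJ)/def2-SVP in the gas phase. The blind forecast of 23.0 kcal/mol for the barrier in electronic energy above the reactant at its lowest located minimum at ωB97M-V/def2-TZVP//B3LYP-D3(BJ)/def2-SVP in the gas phase came out 12.0 kcal/mol too high.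

Is bare electronic energy the right kind to quote? What remains once zero-point energy enters? The climb comes out as a barrier of 9.1 kcal/mol above the reactant at its lowest located minimum, in electronic energy with zero-point energy at ωB97M-V/def2-TZVP//B3LYP-D3(BJ)/def2-SVP in the gas phase. And thermal terms? For these the computed value is a barrier of 9.4 kcal/mol above the reactant at its lowest located minimum, in enthalpy at ωB97M-V/def2-TZVP//B3LYP-D3(BJ)/def2-SVP in the gas phase. Free energy is the next kind to question, and the harmonic treatment yields a barrier of 8.7 kcal/mol above the reactant at its lowest located minimum, in free energy (harmonic, 1 atm) at ωB97M-V/def2-TZVP//B3LYP-D3(BJ)/def2-SVP in the gas phase. The standard state is one further choice, and here the figure is a barrier of 8.7 kcal/mol above the reactant at its lowest located minimum, in free energy (harmonic, 1 M) at ωB97M-V/def2-TZVP//B3LYP-D3(BJ)/def2-SVP in the gas phase.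

What of the soft vibrations? The treatment of low modes after Grimme gives each vibration an entropy between that of a harmonic oscillator and that of a free rotor, closer to the rotor the softer the vibration, while zero-point energy and enthalpy stay harmonic. This treatment yields a barrier of 8.9 kcal/mol above the reactant at its lowest located minimum, in free energy (low modes after Grimme, 1 atm) at ωB97M-V/def2-TZVP//B3LYP-D3(BJ)/def2-SVP in the gas phase. With the other standard state it gives a barrier of 8.9 kcal/mol above the reactant at its lowest located minimum, in free energy (low modes after Grimme, 1 M) at ωB97M-V/def2-TZVP//B3LYP-D3(BJ)/def2-SVP in the gas phase.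

From where is the count made? The minimum at the reactant end of the path is a starting point of its own. Counted from there, the saddle point lies at a barrier of 8.5 kcal/mol above the minimum at the reactant end of the path, in electronic energy at ωB97M-V/def2-TZVP//B3LYP-D3(BJ)/def2-SVP in the gas phase.

Where does the step lead? The path ends with a -43.1 kcal/mol reaction energy between the minima at the two ends of the path, in electronic energy at ωB97M-V/def2-TZVP//B3LYP-D3(BJ)/def2-SVP in the gas phase. The calculation also gives a -41.9 kcal/mol reaction energy between the minima at the two ends of the path, in electronic energy at B3LYP-D3(BJ)/def2-SVP in the gas phase. The step closes on a -39.9 kcal/mol reaction energy between the separate, relaxed molecules of the two sides, in electronic energy at ωB97M-V/def2-TZVP//B3LYP-D3(BJ)/def2-SVP in the gas phase. The blind forecast of -48.0 kcal/mol for the reaction energy in electronic energy between the separate, relaxed molecules of the two sides at ωB97M-V/def2-TZVP//B3LYP-D3(BJ)/def2-SVP in the gas phase came out 8.1 kcal/mol too low.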